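Bonds to make and to change, labels as in `C[C:5](=[CH2:3])/[C:9](N)=[CH:8]/O>>C[C:5]1=[C:9](N)[C@H:8](O)[CH2:3]1`. The bonds that change in this step: a carbon-carbon bond forms, a carbon-carbon single bond becomes a double bond and two carbon-carbon double bonds become single bonds; the members of its class, steps that start from one molecule, drawn from a public data set and recomputed here, share this pattern. In the steps of one class the same bonds change and the same ones share an atom; the members have at most 10 non-hydrogen atoms.

C8-C3 forms, joining the two ends of the carbon chain, and nothing breaks outright. C9-C8 drops to a single bond, C5-C3 drops to a single bond, and C9-C5 rises to a double bond. The reactant `[CH2:3]=[C:5](C)/[C:9](N)=[CH:8]/O` is an open-chain diene, a single molecule with its four reacting carbons in a row: C3, C5, C9, C8. C3 is a terminal methylene. C5 carries a methyl group. C9 carries an amino group, and C8 carries one hydrogen and a hydroxy group, so the C9-C8 double bond is both an enol and an enamine. As drawn, the hydroxy group on C8 stands trans to C5 across that double bond. At the saddle point the reacting atoms form a ring of four atoms. The product `C[C:5]1=[C:9](N)[C@H:8](O)[CH2:3]1` is a cyclobutene: a new four-membered carbon ring whose double bond has the methyl group at one end and the amino group at the other. C8 is now a ring stereocentre bearing the hydroxy group and one hydrogen, and C3 is a ring methylene.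

Gas phase, electronic energies, barriers from the minimum at the reactant end of the path; the geometries come from B3LYP-D3(BJ)/def2-SVP. From M06-2X/def2-TZVP to ωB97M-V/def2-TZVP this step's barrier goes from 34.1 kcal/mol to 32.9 kcal/mol: by -1.2 kcal/mol. Its class, 388 steps computed alike, has a median of -1.5 kcal/mol for that change, with eight of ten from -1.9 kcal/mol to -1.1 kcal/mol: this step lies inside that span. For a next step of this class computed alike, add the class's median to its barrier at M06-2X/def2-TZVP and allow 0.4 kcal/mol either way for the barrier at ωB97M-V/def2-TZVP: of the steps counted, eight of ten or more bear that out. If nothing is added, this step's barrier at M06-2X/def2-TZVP is 1.2 kcal/mol off the one at ωB97M-V/def2-TZVP; once the median is added the distance is 0.3 kcal/mol (the sum: 32.6 kcal/mol): within the allowance. This step is one of the 388 steps counted.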